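Bonds to make and break, by the atom labels: `N#CC[N:7]=[N+:6]=[N-:5].COC(=O)[C:4]#[C:2]C(F)(F)F>>COC(=O)[c:4]1[n:7](CC#N)[n:6][n:5][c:2]1C(F)(F)F`. As drawn, from left to right, this step is a 1,3-dipolar cycloaddition of an azide to an alkyne.

Two bonds form, N7-C4 and N5-C2, and each joins an azide nitrogen to an alkyne carbon. Nothing breaks outright as drawn. Three further bonds change in order alone, N7-N6, N6-N5 and C4-C2: the atoms of each pair stay bonded, and the order of each is reduced as the bond becomes aromatic.

The azide is `N#CC[N:7]=[N+:6]=[N-:5]`, an open chain of three nitrogens, N7, N6 and N5. N7 carries its one substituent, a methylene group whose other bond goes to a cyano group. N6, in the middle of the chain, has the formal plus charge. N5, at the free end, has the formal minus charge and no substituent.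

The alkyne is `COC(=O)[C:4]#[C:2]C(F)(F)F`, with its triple bond between C4 and C2. C4 carries a methyl ester group, attached through the carbonyl carbon. C2 carries a trifluoromethyl group. The two alkyne carbons have different substituents and the two ends of the azide differ too, so the pairing matters: as drawn, N7 goes to the ester-bearing carbon and N5 to the trifluoromethyl-bearing carbon.

The product, `COC(=O)[c:4]1[c:2](C(F)(F)F)[n:5][n:6][n:7]1CC#N`, holds a new five-membered ring, a triazole, and has no formal charges. In that ring N7 bears the cyanomethyl side chain and is bonded to C4, which bears the ester group; N5 is bonded to C2, which bears the trifluoromethyl group.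

Counted from the separated molecules: electronic energies, gas phase, geometries from B3LYP-D3(BJ)/def2-SVP throughout. At B3LYP/def2-SVP this step's barrier is 16.1 kcal/mol, at B3LYP-D3(BJ)/def2-SVP 8.0 kcal/mol: a move by -8.1 kcal/mol. In its class, 125 steps computed alike, the same change comes to -6.6 kcal/mol in the median and to between -8.0 kcal/mol and -5.2 kcal/mol in eight of ten: this step lies under the lower end of that span. For a next step of this class computed alike: add the class's median to the barrier at B3LYP/def2-SVP and allow for 1.4 kcal/mol: so near the sum came to the barrier at B3LYP-D3(BJ)/def2-SVP in eight of ten or more of these steps. This step's own sum, 9.5 kcal/mol, misses its barrier at B3LYP-D3(BJ)/def2-SVP by 1.5 kcal/mol: more than the allowance.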